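`CO[C:2]1=[C:5](C=O)[C@H:6]2CC[C@@H:7]1[C:4]2=[O:1]>>CO[C:2]1=[CH:7]CC[CH:6]=[C:5]1C=O.[C-:4]#[O+:1]`

`CO[C:2]1=[C:5](c2ccccn2)[C@H:6]2CC[C@@H:7]1[C:4]2=[O:1]>>CO[C:2]1=[CH:7]CC[CH:6]=[C:5]1c1ccccn1.[C-:4]#[O+:1]`

Each of the two reactions drawn here, read from left to right, is a cheletropic loss of carbon monoxide from a cyclic ketone to a diene.

The formyl member and the 2-pyridyl member share one skeleton and one set of bond changes. Each reactant is a bicyclic ketone: a six-membered carbon ring spanned by a one-carbon bridge, and that bridge is the carbonyl carbon. C4 carries O1 and is bonded to the two bridgehead carbons, C6 and C7. The ring double bond lies between C2 and C5, with C2 attached to C7 and C5 attached to C6. C2 bears a methoxy group. The other path between the bridgeheads runs through two methylene carbons.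

In both members, C6-C4 and C7-C4 break, and C4 departs with O1 as C4-O1 rises to a triple bond. Within the ring, C5-C2 drops to a single bond. C6-C5 rises to a double bond, and C2-C7 rises to a double bond.

The one group that is changed is the substituent on C5: a formyl group in the formyl member, a 2-pyridyl group in the 2-pyridyl member. C5 is an atom of the ring double bond and stands next to C6, a bridgehead that gives up its bond to C4. Neither breaking bond ends on C5 itself.

The products of each reaction are carbon monoxide and a cyclohexadiene that carries the methoxy group on C2 and the changed group on C5.

Two barriers that lie 1.0 kcal/mol or less apart count as too close to call; both media use one set of geometries, optimised in the gas phase; for either member a barrier is the height above the reactant at its lowest located minimum; the barriers are given in electronic energy, all of them at B3LYP-D3(BJ)/def2-SVP.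

The barriers in the gas phase are 35.2 kcal/mol for the formyl member and 36.1 kcal/mol for the 2-pyridyl member: 0.9 kcal/mol apart, and so too close to call.

For the formyl member the barrier in a conductor-like polarizable continuum model of acetonitrile is 35.5 kcal/mol, for the 2-pyridyl member it is 38.8 kcal/mol; the formyl member's is the lower by 3.3 kcal/mol.

The formyl member's barrier moves by +0.3 kcal/mol from the gas phase to the conductor-like model of acetonitrile, the 2-pyridyl member's by +2.7 kcal/mol; the gap, the 2-pyridyl member's barrier less the formyl member's, goes from +0.9 kcal/mol to +3.3 kcal/mol: a move of 2.4 kcal/mol.

Over 320 counted pairs, made of 264 reactions of this class, by size, the median move is 2.0 kcal/mol for a barrier and 0.3 kcal/mol for a gap, and eight gaps of ten move by 0.6 kcal/mol or less; the order that is called in the gas phase, in 131 pairs, stands in the conductor-like model of acetonitrile in 116, is turned round in none and is too close to call in 15; this pair is one of those counted.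

When a further pair of the class is taken up, carry the gap over from the gas phase to the conductor-like model of acetonitrile unchanged and allow 0.6 kcal/mol, which covers eight cases of ten; the barriers themselves move at least twice as far: 2.0 kcal/mol in the median against 0.3 kcal/mol; the 0.6 kcal/mol comes from the spread of the gaps' moves and says nothing of the error of the continuum model.

This pair's gap moves by 2.4 kcal/mol, beyond the allowance of 0.6 kcal/mol; and an order that cannot be called in the gas phase is called in the conductor-like model of acetonitrile: the lower barrier is the formyl member's.

How often such an estimate holds was counted on some computed cases of the class; for further cases it may hold less often.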